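`COC(OC)/[CH:9]=[S+:3]/[O-:1].C[C:7]#[C:6]Br>>COC(OC)[C@@H:9]1[S:3][O:1][C:7](C)=[C:6]1Br`

`CC(C)/[CH:9]=[S+:3]/[O-:1].C[C:7]#[C:6]Br>>CC(C)[C@@H:9]1[S:3][O:1][C:7](C)=[C:6]1Br`

The pair shown is made of two reactions of a single class: from left to right as drawn, a 1,3-dipolar cycloaddition of a sulfine (a thiocarbonyl oxide) to an alkyne each time.

One swap separates these two: the dimethoxymethyl member has a dimethoxymethyl group where the isopropyl member has an isopropyl group. In both members that group is attached straight to C9, an atom whose bonds change, and it stays on C9 from the left-hand side to the right-hand side.

Left-hand side of each reaction: two separate molecules. One is the sulfine, with C9 double-bonded to S3, S3 bonded to O1, a positive formal charge on S3 and a negative one on O1. The other is the alkyne, with a triple bond between C6 and C7, bromine on C6 and a methyl group on C7.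

Right-hand side of each reaction: one molecule, a five-membered ring running C9, S3, O1, C7, C6 and back to C9. Two bonds are new here: C9-C6 forms and O1-C7 forms. No connection between the labelled atoms is gone as drawn. C9-S3 drops to a single bond. C6-C7 is a double bond on this side, and the formal charges on S3 and O1 are gone.

Only the level changes; the reaction energies stay electronic and in the gas phase; a reaction energy is, for both members, the difference between the separate, relaxed molecules of the two sides, left-hand side subtracted from right-hand side; the same structures, those optimised at B3LYP-D3(BJ)/def2-SVP, are used at both levels; reaction energies are ranked with their signs, the more negative being the lower, and not ranked at 1.0 kcal/mol or less apart.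

For the reaction energy at B3LYP-D3(BJ)/def2-SVP the calculation returns -73.6 kcal/mol for the dimethoxymethyl member and -71.9 kcal/mol for the isopropyl member; the dimethoxymethyl member's reaction energy is the lower of the two, by 1.7 kcal/mol.

The dimethoxymethyl member's reaction energy at B3LYP-D3(BJ)/def2-TZVP amounts to -54.0 kcal/mol, the isopropyl member's to -53.1 kcal/mol: too close to call, the difference being 0.9 kcal/mol.

On paper, the isopropyl member's reaction forwards and the dimethoxymethyl member's backwards add up to an exchange, whose energy is the isopropyl member's reaction energy less the dimethoxymethyl member's.

As the level changes, the dimethoxymethyl member's reaction energy shifts by +19.6 kcal/mol, the isopropyl member's by +18.8 kcal/mol; the difference between the two changes by 0.8 kcal/mol, from +1.7 kcal/mol to +0.9 kcal/mol.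

The count for this class covers 566 pairs built from 461 reactions: the median shift of a reaction energy is 18.9 kcal/mol in size, the median change of a difference 0.6 kcal/mol; eight in ten differences change by 1.3 kcal/mol or less; for the 435 pairs that can be ranked at B3LYP-D3(BJ)/def2-SVP, the ranking at B3LYP-D3(BJ)/def2-TZVP is the same in 389, reversed in none and too close to call in 46; that count includes this pair.

In the case of one more pair from this class, the difference at B3LYP-D3(BJ)/def2-SVP is kept as the estimate at B3LYP-D3(BJ)/def2-TZVP, with 1.3 kcal/mol either way covering eight cases out of ten; the lower member stays the lower in 389 of 435 pairs that can be ranked; for a single reaction energy the median shift is 18.9 kcal/mol, two times the difference's 0.6 kcal/mol or more; the 1.3 kcal/mol reflects how the differences scatter, not how accurate either level is.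

For this pair the rule is off by 0.8 kcal/mol, a miss within the 1.3 kcal/mol that covers eight pairs in ten; the ranking that can be given at B3LYP-D3(BJ)/def2-SVP, with the dimethoxymethyl member lower, is too close to call at B3LYP-D3(BJ)/def2-TZVP.

How often such an estimate holds was counted on some computed cases of the class; for further cases it may hold less often.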